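`C/[N:8]=[C:1](\c1ccc(-c2ccco2)cc1)[N:4]=[N+:2]=[N-:5]`

C1 carries a phenyl ring that bears a furan ring in the para position, and it is double-bonded to N8, which holds a methyl group. The third substituent on C1 is an azide chain, attached through N4 and running on to N2, with its formal positive charge, and then to the terminal N5, with its formal negative charge. The step as drawn is `C/[N:8]=[C:1](\c1ccc(-c2ccco2)cc1)[N:4]=[N+:2]=[N-:5]>>C[n:8]1[c:1](-c2ccc(-c3ccco3)cc2)[n:4][n:2][n:5]1`. As drawn, from left to right, this step is an azide-tetrazole ring closure. The chain N8, C1, N4, N2, N5 has five atoms, so the new bond N8-N5 closes a five-membered ring, and C1-N4 gains double-bond character while C1-N8 and N4-N2 lose some of theirs. The methyl group stays on N8 and the aryl group stays on C1, and both stand on the ring of the product `Cn1nnnc1-c1ccc(-c2ccco2)cc1`.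

The saddle point and the minima on both sides were optimised at B3LYP-D3(BJ)/def2-SVP, and every other level named below is a single point on those structures. Two questions stand open. How high is the barrier of this step, and how far does its number differ from level to level? Energies are given in electronic energy at B3LYP-D3(BJ)/def2-SVP in the gas phase, unless something else is named, and a barrier is counted from the reactant at its lowest located minimum. The calculation at the level of the optimisation yields a barrier of 12.9 kcal/mol in electronic energy above the reactant at its lowest located minimum at B3LYP-D3(BJ)/def2-SVP in the gas phase. For the two sides of the step, the same calculation has a reaction energy in electronic energy between the separate, relaxed molecules of the two sides at B3LYP-D3(BJ)/def2-SVP in the gas phase that comes to -18.3 kcal/mol.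

Two of the single-point levels share a functional and differ in basis set. Taking the first of them, the step has a barrier of 14.6 kcal/mol in electronic energy above the reactant at its lowest located minimum at M06-2X/6-31G(d)//B3LYP-D3(BJ)/def2-SVP in the gas phase. Its two sides are then separated by a reaction energy in electronic energy between the separate, relaxed molecules of the two sides at M06-2X/6-31G(d)//B3LYP-D3(BJ)/def2-SVP in the gas phase that comes to -24.8 kcal/mol. Going from B3LYP-D3(BJ)/def2-SVP to M06-2X/6-31G(d)//B3LYP-D3(BJ)/def2-SVP, in electronic energy in the gas phase, raises the barrier, counted from the reactant at its lowest located minimum, by 1.7 kcal/mol. With the second, the step has a barrier of 15.6 kcal/mol in electronic energy above the reactant at its lowest located minimum at M06-2X/6-311+G(d,p)//B3LYP-D3(BJ)/def2-SVP in the gas phase. The two sides now show a reaction energy in electronic energy between the separate, relaxed molecules of the two sides at M06-2X/6-311+G(d,p)//B3LYP-D3(BJ)/def2-SVP in the gas phase that comes to -21.8 kcal/mol. Going from B3LYP-D3(BJ)/def2-SVP to M06-2X/6-311+G(d,p)//B3LYP-D3(BJ)/def2-SVP, in electronic energy in the gas phase, raises the barrier, counted from the reactant at its lowest located minimum, by 2.6 kcal/mol.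

That second basis set also serves the next level to take up. Here the step has a barrier of 14.1 kcal/mol in electronic energy above the reactant at its lowest located minimum at ωB97X-D/6-311+G(d,p)//B3LYP-D3(BJ)/def2-SVP in the gas phase. Between its two sides lies a reaction energy in electronic energy between the separate, relaxed molecules of the two sides at ωB97X-D/6-311+G(d,p)//B3LYP-D3(BJ)/def2-SVP in the gas phase that comes to -22.8 kcal/mol. Going from B3LYP-D3(BJ)/def2-SVP to ωB97X-D/6-311+G(d,p)//B3LYP-D3(BJ)/def2-SVP, in electronic energy in the gas phase, raises the barrier, counted from the reactant at its lowest located minimum, by 1.2 kcal/mol.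

One basis set remains, shared by the final two levels. The first of them assigns the step a barrier of 13.8 kcal/mol in electronic energy above the reactant at its lowest located minimum at ωB97M-V/def2-TZVP//B3LYP-D3(BJ)/def2-SVP in the gas phase. For its two sides there is a reaction energy in electronic energy between the separate, relaxed molecules of the two sides at ωB97M-V/def2-TZVP//B3LYP-D3(BJ)/def2-SVP in the gas phase that comes to -23.5 kcal/mol. Going from B3LYP-D3(BJ)/def2-SVP to ωB97M-V/def2-TZVP//B3LYP-D3(BJ)/def2-SVP, in electronic energy in the gas phase, moves the barrier, counted from the reactant at its lowest located minimum, by 0.9 kcal/mol, which counts as about the same. The last level assigns the step a barrier of 13.8 kcal/mol in electronic energy above the reactant at its lowest located minimum at PBE0-D3(BJ)/def2-TZVP//B3LYP-D3(BJ)/def2-SVP in the gas phase. Its two sides come with a reaction energy in electronic energy between the separate, relaxed molecules of the two sides at PBE0-D3(BJ)/def2-TZVP//B3LYP-D3(BJ)/def2-SVP in the gas phase that comes to -23.0 kcal/mol. Going from B3LYP-D3(BJ)/def2-SVP to PBE0-D3(BJ)/def2-TZVP//B3LYP-D3(BJ)/def2-SVP, in electronic energy in the gas phase, moves the barrier, counted from the reactant at its lowest located minimum, by 0.9 kcal/mol, which counts as about the same.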